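Which bonds have to be made and which broken in `F[C:3]F.CC[C:2](C=O)=[CH2:1]>>CC[C@@:2]1(C=O)[C:3](F)(F)[CH2:1]1`? As drawn, from left to right, this step is an addition of a singlet carbene to an alkene (cyclopropanation). You need two new bonds, C3-C1 and C3-C2, and both end on the one carbon C3. What is gone on the product side? One bond of the double bond: C1-C2 drops to a single bond. Now look at each molecule. On the left, `F[C:3]F` is difluorocarbene, a lone carbon, C3, carrying two fluorine atoms. Its partner `[CH2:1]=[C:2](C=O)CC` is an alkene. What sits at the two ends of its double bond? C1 is a methylene end with two hydrogens, and C2 carries an ethyl group and an aldehyde group. On the right you have `CC[C@:2]1(C=O)[CH2:1][C:3]1(F)F`, a cyclopropane with three ring carbons. You can read off one more thing: C2 is a stereocentre in the product, and the drawing shows one enantiomer.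

Reaction energies are differences between the separate, relaxed molecules of the two sides; the energies are electronic, in the gas phase; the two levels differ in how the energy is computed, not in the structures: the geometries are those of B3LYP-D3(BJ)/def2-SVP. This step's reaction energy is -53.1 kcal/mol at B3LYP-D3(BJ)/def2-SVP and -48.0 kcal/mol at ωB97M-V/def2-TZVP, a shift of +5.1 kcal/mol. For this class (153 counted steps), the same change of level shifts the reaction energy by +5.1 kcal/mol in the median, by +3.3 kcal/mol to +5.7 kcal/mol in eight of ten; among those counted, this step lies inside that span. On a further step of the class, the reaction energy at ωB97M-V/def2-TZVP is estimated as the one at B3LYP-D3(BJ)/def2-SVP plus 5.1 kcal/mol, with a margin of 1.8 kcal/mol, that span's farthest reach from its median; such a margin covers the move from one level to the other and says nothing of the error left at the second. Worked on this step, -53.1 kcal/mol plus 5.1 kcal/mol makes -48.0 kcal/mol: the value at ωB97M-V/def2-TZVP, to the tenth; taken over unchanged, the value at B3LYP-D3(BJ)/def2-SVP would lie 5.1 kcal/mol from the one at ωB97M-V/def2-TZVP.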